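Start with what sits on the reacting atoms in `C[C:9]#[N+:8][N-:5]/[CH:3]=[N:1]/c1ccccc1Cl>>C[c:9]1[n:8][n:5][cH:3][n:1]1-c1ccccc1Cl`: a methyl group on C9, one hydrogen on C3, and on N1 a phenyl ring with a chlorine ortho to the carbon attached to N1. As drawn, from left to right, this step is a ring closure of an N-imidoyl nitrile imine to a 4H-1,2,4-triazole. The reactant is an open chain that carries two formal charges. C9 is triple-bonded to N8, and N8 bears the positive charge. N8 is singly bonded to N5, which bears the negative charge. N5 is singly bonded to C3, and C3 is double-bonded to N1. Neither N8 nor N5 has a hydrogen or any other substituent. The product is a neutral five-membered ring with no formal charges. Going round it, the members are C9, N8, N5, C3 and N1. One new bond appears on the product side: C9-N1 forms, joining the methyl-bearing carbon to the aryl-bearing nitrogen. No bond is gone as drawn. C9-N8 drops to a double bond. N5-C3 rises to a double bond. C3-N1 drops to a single bond. In the product, N1 is bonded to C9, C3 and the aryl carbon, and C9 is bonded to N1, N8 and the methyl carbon. Both levels are run on one set of geometries, from B3LYP-D3(BJ)/def2-SVP; the comparison is of electronic energies in the gas phase; reaction energies are differences between the reactant and the product, each at its lowest located minimum. For this step the calculation gives a reaction energy of -51.5 kcal/mol at M06-2X/def2-TZVP and of -56.0 kcal/mol at ωB97M-V/def2-TZVP: the reaction energy shifts by -4.5 kcal/mol. Among the 65 steps counted for this class, the median shift is -3.8 kcal/mol, with eight of ten between -4.2 kcal/mol and -3.1 kcal/mol; this step is not among those counted; it lies under that span. For a further step in this class, the estimate of the reaction energy at ωB97M-V/def2-TZVP is the value at M06-2X/def2-TZVP less 3.8 kcal/mol, with a margin of 0.7 kcal/mol (how far that span reaches from its median); what the margin covers is the shift's spread among the counted steps, not the error of either level. For this step the rule yields -51.5 kcal/mol less 3.8 kcal/mol, that is -55.3 kcal/mol, where ωB97M-V/def2-TZVP gives -56.0 kcal/mol; the two values lie 0.7 kcal/mol apart, inside the margin; the rule aside, 4.5 kcal/mol separates the value at M06-2X/def2-TZVP from the value at ωB97M-V/def2-TZVP; a step beyond the span's end nearer the median can still lie inside the margin, which is the span's longer side.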